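How high is the barrier for `C/[N:9]=[C:8](\c1ccc(C#N)cc1)[O:5][C:4](C)=O>>C[N:9]([C:8](c1ccc(C#N)cc1)=[O:5])[C:4](C)=O`, and what does its transition state look like?

The forecaster thought on seeing the structures that the acetyl carbon C4 would have to pass from O5 to N9. As drawn, from left to right, this step is a Mumm rearrangement. Let us go over the drawing slowly, with no number in hand yet. On the left, C4 carries a methyl group and a double bond to its own oxygen, and a single bond joins it to O5. O5 sits on C8, which also bears the ring with the cyano group. C8 has a double bond to N9, and N9 carries a methyl group. On the right, C4 is attached to N9, and O5 is the oxygen of a double bond to C8. So N9-C4 forms and O5-C4 breaks, while C8-O5 rises to a double bond and C8-N9 drops to a single bond.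

Now for the reasoning that started from this drawing. The forecaster reasoned that both partners of C4 would sit on one small framework, and that N9, C8, O5 and C4 would have to draw into a cyclic arrangement. It pictured C4 at the saddle point as roughly tetrahedral and partially bonded to both heteroatoms. The forecaster argued that the lone pair on N9 would be the nucleophile and that the acetyl carbon would be a good electrophile. It thought that the ring with the cyano group would draw electron density away from N9, and that a weaker nucleophile would mean a somewhat taller barrier. The forecaster reasoned that a downhill step might pull the saddle point toward the reactant side. It judged that the distortion at C4 would offset this pull and would keep both changing bonds long and of similar length. It expected N9-C4 to be slightly longer than O5-C4 at the saddle point. The forecaster concluded that the transition state would be central. The forecaster inferred a figure for the barrier from what it thought such cyclic shifts should cost.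

Now come the computed structures, and the saddle point goes first. The optimised saddle point carries a single imaginary frequency of 360i cm-1. Two bonds share the stretching in that mode: of the stretching of the two forming and breaking bonds in the imaginary mode, N9-C4 makes up 45%, and of the stretching of the two forming and breaking bonds in the imaginary mode, O5-C4 makes up 55%.

Take the breaking bond. The path opens with O5-C4 measuring 1.39 Å at the reactant end of the path. The saddle point then has O5-C4 measuring 1.75 Å at the transition state. The forecast of 1.80 Å for O5-C4 came out 0.05 Å too long, which counts as a hit.

Now the forming bond. For the incoming nitrogen the saddle point has N9-C4 measuring 1.92 Å. The forecast of 1.85 Å for N9-C4 came out 0.07 Å too short, which counts as a hit. The path finishes with N9-C4 measuring 1.42 Å at the product end of the path.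

Another way to ask how far the bonds have come is through their orders, and here the bond orders are of Wiberg's kind, in the IAO basis and the charges are IAO charges, at B3LYP-D3(BJ)/def2-SVP. The saddle point carries a bond order of 0.41 for N9-C4 at the transition state and a bond order of 0.48 for O5-C4. Around C8 it has a bond order of 1.27 for C8-O5 and a bond order of 1.55 for C8-N9. Measured against the two ends of the path, N9-C4 has made 38% of its change in bond order, and O5-C4 has made 50% of its change in bond order. The calculation assigns a synchronicity of 0.86 at the transition state. The two forming and breaking bonds have made 44% of their change in bond order on average at the transition state. The blind forecast that the transition state would be central holds: the saddle point is central.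

Three atoms can be followed through the charges. The path opens with a charge of -0.33 e on O5 at the reactant end of the path, a charge of 0.54 e on C4 and a charge of -0.32 e on N9. The saddle point has a charge of -0.44 e on O5 at the transition state, a charge of 0.51 e on C4 and a charge of -0.28 e on N9.

That leaves the energy, which is where your question began. Here energies are given in electronic energy at ωB97M-V/def2-TZVP//B3LYP-D3(BJ)/def2-SVP in the gas phase, unless something else is named, and a barrier is counted from the reactant at its lowest located minimum. The step as a whole comes with a reaction energy in electronic energy between the separate, relaxed molecules of the two sides at ωB97M-V/def2-TZVP//B3LYP-D3(BJ)/def2-SVP in the gas phase that comes to -15.4 kcal/mol. For the saddle point the calculation gives a barrier of 20.4 kcal/mol in electronic energy above the reactant at its lowest located minimum at ωB97M-V/def2-TZVP//B3LYP-D3(BJ)/def2-SVP in the gas phase. The blind forecast of 30.0 kcal/mol for the barrier in electronic energy above the reactant at its lowest located minimum at ωB97M-V/def2-TZVP//B3LYP-D3(BJ)/def2-SVP in the gas phase came out 9.6 kcal/mol too high.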